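`C[N-:5][N+:2]#[C:4]c1ccc(F)cc1.FC(F)(F)[C:3]#[N:6]`

One group differs between our two reactions, the group on C3: we write a trifluoromethyl group there in one member and a methoxymethyl group in the other. The partner with the cyano group is `N#CC(F)(F)F` on the left of the board and `COCC#N` on the right. The molecule it meets is the same in both, `C[N-:5][N+:2]#[C:4]c1ccc(F)cc1`: N5 carries a methyl group and is bonded to N2, and N2 is bonded to C4, which carries the fluorophenyl ring. We draw the whole trifluoromethyl reaction once, `C[N-:5][N+:2]#[C:4]c1ccc(F)cc1.FC(F)(F)[C:3]#[N:6]>>C[n:5]1[n:2][c:4](-c2ccc(F)cc2)[n:6][c:3]1C(F)(F)F`. Two bonds form, C4-N6 and N5-C3, and a five-membered ring closes. The varied group sits on C3, an atom that gains a bond.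

What does the swap do to the barrier? What does it do at the transition state, bond by bond? Where does each step end?

Before any number goes on the board, we fix the convention: here the level is ωB97M-V/def2-TZVP//B3LYP-D3(BJ)/def2-SVP in the gas phase, energies are told in electronic energy and a barrier is measured from the separated molecules, save where something else is named. In the calculation, going from the trifluoromethyl member to the methoxymethyl member raises the barrier in electronic energy above the separated molecules at ωB97M-V/def2-TZVP//B3LYP-D3(BJ)/def2-SVP in the gas phase by 4.8 kcal/mol, from -0.6 kcal/mol to 4.2 kcal/mol.

Now we turn to the transition state of each member and take the bonds one at a time. By bond order is meant the Wiberg bond order in the IAO basis, at B3LYP-D3(BJ)/def2-SVP. The group stands on C3. The bond to ask about next is N5-C3, the one that closes at that atom. How far has it come in each member, and what of the mean over the two forming bonds? The two members are about the same in the mean share of their change in bond order that the two forming bonds have made and the share of its change in bond order that N5-C3 has made, all at the transition state.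

The other forming bond is C4-N6, and its N6 end is the atom bonded to C3 in the partner. How far has this one come? The share of its change in bond order that C4-N6 has made at the transition state of the methoxymethyl member, 18%, is larger than that at the transition state of the trifluoromethyl member, 12%.

How evenly do the two forming bonds change? The synchronicity at the transition state of the methoxymethyl member, 0.98, is larger than that at the transition state of the trifluoromethyl member, 0.81. At the transition state of the methoxymethyl member, C4-N6 and N5-C3 are about equally far along. And where on the path does the saddle point stand? The transition state is early in both members.

Then we write the two ends of the path, the product `Cn1nc(-c2ccc(F)cc2)nc1C(F)(F)F` for one member and the product `COCc1nc(-c2ccc(F)cc2)nn1C` for the other. Where do the two steps end? The reaction energy in electronic energy between the separate, relaxed molecules of the two sides at ωB97M-V/def2-TZVP//B3LYP-D3(BJ)/def2-SVP in the gas phase for the trifluoromethyl member, -97.4 kcal/mol, is lower than that for the methoxymethyl member, -91.2 kcal/mol.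

We finish with the geometry's own level, where the barrier in electronic energy above the separated molecules at B3LYP-D3(BJ)/def2-SVP in the gas phase for the methoxymethyl member, 0.0 kcal/mol, is higher than that for the trifluoromethyl member, -4.8 kcal/mol.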